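The path starts at its reactant end, where no bond has started to change, and the reaction as drawn is `COC(=O)[C:6]#[N+:2][S-:4].C[C:3](C)=[CH:7]C=O>>COC(=O)[C:6]1=[N:2][S:4][C:3](C)(C)[C@@H:7]1C=O`. The step drawn here, read from left to right, is a 1,3-dipolar cycloaddition of a nitrile sulfide to an alkene.

One partner is `COC(=O)[C:6]#[N+:2][S-:4]`. Its reacting chain runs from S4 through N2 to C6. S4 bears a formal negative charge and is bonded to N2 alone. N2 bears a formal positive charge and is joined to C6 by a triple bond. C6 carries a methyl ester group, bonded through the carbonyl carbon of the ester. One end of the chain thus bears the ester group directly, and the other end, the sulfur, bears no further group.

The other partner, `C[C:3](C)=[CH:7]C=O`, is an alkene that carries an aldehyde group. C3 and C7 are the two carbons of its double bond. C3 bears two methyl groups and no hydrogen. C7 bears one hydrogen and the aldehyde group, bonded through the aldehyde carbon.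

Two bonds form in this step. C6-C7 forms, and it joins the carbon with the ester group to the carbon with the aldehyde group. S4-C3 forms, and it joins the sulfur to the carbon with the two methyl groups. No bond breaks as drawn. C6-N2 drops to a double bond, and C7-C3 drops to a single bond. The formal charges on N2 and S4 are gone from the drawn product.

That product is `COC(=O)[C:6]1=[N:2][S:4][C:3](C)(C)[C@@H:7]1C=O`, and it holds a ring of five atoms: one sulfur, one nitrogen and three carbons. Going round the ring, the atoms are C6, N2, S4, C3 and C7. C6 keeps the methyl ester group. C3 keeps both methyl groups. C7 keeps its hydrogen and its aldehyde group, and it is the one ring atom drawn with a defined configuration.

How far have C6-C7 and S4-C3 come at the saddle point, and where does that place this step among others of its class?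

A bond's progress is the share made of its change in Wiberg bond order from end to end of the path; the energies, electronic, in the gas phase, at B3LYP-D3(BJ)/def2-SVP, count from the complex of the two partners. The step has a barrier of 14.6 kcal/mol and a reaction energy of -28.3 kcal/mol. The saddle point has C6-C7 at 2.26 Å (bond order 0.27) and S4-C3 at 2.73 Å (bond order 0.26). 28%: so far, on the mean, the two forming bonds have come at the saddle point; over 410 steps of the class, computed alike, the median is 27%, and the middle eight tenths run from 22% to 32%: this step lies inside that span. Of these steps the half with a reaction energy of -33.6 kcal/mol or under has its saddle points at a median of 26%, the other half at 29%: in this class the bonds have come less far at the saddle points of the more downhill steps; this step is of the less downhill half. Taken class by class, 87 classes computed alike: the classes' saddle points lie at a median of 27% in the third with the most downhill median reaction energies (-107.9 kcal/mol to -31.5 kcal/mol), 39% in the middle third, 51% in the third at the uphill end (-9.5 kcal/mol to +39.7 kcal/mol); this step's class, at -33.6 kcal/mol, belongs to the first third; for related steps textbooks know this direction, the more downhill the earlier the saddle point, as the Hammond postulate. In this step's class the bonds have come within 5 points of the class's median in eight of ten or more of the steps: so much to allow for on a next step of the class; less far the more downhill that next step is. This step's reaction energy is better taken from ωB97M-V/def2-TZVP, which on the same geometries gives -40.4 kcal/mol. At ωB97M-V/def2-TZVP the median reaction energy for this step's class would be about -44 kcal/mol in place of -33.6 kcal/mol.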